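As drawn, the step reads `Fc1cccc([C:10]([CH:6]=[C:2]=[O:4])=[O:9])c1.FC(F)(F)[CH:7]=[O:1]>>Fc1cccc([C:10]2=[CH:6][C:2](=[O:4])[O:1][C@@H:7](C(F)(F)F)[O:9]2)c1`. Two molecules stand on the left. In the first, C10 carries a phenyl ring with a fluorine meta to the point of attachment; C10 also carries the carbonyl oxygen O9 and is bonded to C6. C6 bears one hydrogen and stands between C10 and C2. C2 is the ketene carbon, doubly bonded to both C6 and O4. The atoms O9, C10, C6 and C2 make one unbranched run, with O9 at one end and C2 at the other, and O4 stands on C2. The second molecule is an aldehyde: C7 carries one hydrogen and a trifluoromethyl group and is doubly bonded to O1. The trifluoromethyl group sits directly on C7, and the fluorinated phenyl ring sits directly on C10.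

The step drawn here, read from left to right, is a [4+2] cycloaddition of an alpha-oxoketene with a carbonyl compound to a 1,3-dioxin-4-one.

Reading the right side against the left, two bonds form. O9-C7 joins the oxygen on C10 to the aldehyde carbon, and C2-O1 joins the ketene carbon to the aldehyde oxygen. Both new bonds run from the ends of the four-atom run to the two atoms of the aldehyde group. No bond in the drawing breaks; the remaining changes are changes of order. C10-C6 rises to a double bond. O9-C10 drops to a single bond. C6-C2 drops to a single bond, and C7-O1 drops to a single bond. The bond from C2 to O4 is drawn double on both sides, and O4 stands outside the ring of the product as its carbonyl oxygen.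

The product ring has six atoms, in the sequence C10, C6, C2, O1, C7, O9. In it, C7 holds the two ring oxygens O1 and O9 beside its hydrogen and its trifluoromethyl group, and the product is drawn with one defined configuration at that carbon. C2 holds O4, O1 and C6. C10 holds O9, C6 and the fluorinated phenyl ring, and C6 keeps its hydrogen. No hydrogen moves between atoms in the drawing, and the fluorine atoms stay where they stand on the left.

Energies are electronic, at B3LYP-D3(BJ)/def2-SVP in the gas phase, counted from the complex of the two partners; how far a bond has come means the share made of its change in Wiberg bond order between the path's two ends. 6.7 kcal/mol is the barrier, -26.2 kcal/mol the reaction energy. At the saddle point O9-C7 measures 2.01 Å (bond order 0.27) and C2-O1 measures 2.14 Å (bond order 0.17). At the saddle point the two forming bonds have come 21% of their way on the mean; its class, 91 steps computed alike, has a median of 24%, with eight of ten from 21% to 31%: this step lies at the lower edge of that span, within a point of its end. Up to a reaction energy of -23.1 kcal/mol, their median, these steps make up the more downhill half, with saddle points at a median of 23%; the other half at 27%: in this class the bonds have come less far at the saddle points of the more downhill steps; this step is of the more downhill half. Three classes computed alike, in the order of their median reaction energies, each with that median and with the median of how far the bonds have come at its saddle points: 83 steps of the kind an addition of a singlet carbene to an alkyne (a cyclopropene forms): -66.5 kcal/mol, 25%; this step's own class, 91 steps: -23.1 kcal/mol, 24%; 34 steps of the kind a [2+2] cycloreversion of a cyclobutanone to a ketene and an alkene: +22.7 kcal/mol, 52%. In this step's class the bonds have come within 7 points of the class's median in eight of ten or more of the steps: so much to allow for on a next step of the class; less far the more downhill that next step is.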